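`CCC(=O)C[N:3](C)C.N#C[CH2:7][Br:2]`

The nitrogen N3 of `CCC(=O)C[N:3](C)C` carries two methyl groups and a methylene group, and that methylene group joins it to the carbonyl carbon of a ketone. The carbon C7 of `N#C[CH2:7][Br:2]` carries two hydrogens, a cyano group and the bromine Br2.

What happens between these two molecules is drawn as `CCC(=O)C[N:3](C)C.N#C[CH2:7][Br:2]>>CCC(=O)C[N+:3](C)(C)[CH2:7]C#N.[Br-:2]`. The bond N3-C7 forms and C7-Br2 breaks in the same step, and two neutral molecules become a cation with a positive nitrogen and a bromide anion. The step drawn here, read from left to right, is a Menshutkin reaction (an amine with an alkyl halide).

How high is the saddle point between these two ends, and what becomes of that height from one kind of energy to the next? A height needs a convention before it can be quoted: the level is ωB97M-V/def2-TZVP//B3LYP-D3(BJ)/ma-def2-SVP (with p functions on hydrogen) in a conductor-like polarizable continuum model of acetonitrile and the energies are given in electronic energy, unless something else is named; a barrier is counted from the separated molecules; the geometries were optimised in that medium too.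

What does the bare electronic energy say? The calculation arrives at a barrier of 10.9 kcal/mol in electronic energy above the separated molecules at ωB97M-V/def2-TZVP//B3LYP-D3(BJ)/ma-def2-SVP (with p functions on hydrogen) in a conductor-like polarizable continuum model of acetonitrile.

What happens once the zero-point vibrations enter? This correction leaves the step with a barrier of 12.1 kcal/mol in electronic energy with zero-point energy above the separated molecules at ωB97M-V/def2-TZVP//B3LYP-D3(BJ)/ma-def2-SVP (with p functions on hydrogen) in a conductor-like polarizable continuum model of acetonitrile.

And the enthalpy? The enthalpy of activation is the enthalpy difference between the transition state and the starting molecules, which is the electronic energy difference corrected for zero-point and thermal motion. For this step the computed value is a barrier of 12.1 kcal/mol in enthalpy above the separated molecules at ωB97M-V/def2-TZVP//B3LYP-D3(BJ)/ma-def2-SVP (with p functions on hydrogen) in a conductor-like polarizable continuum model of acetonitrile.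

Where does free energy place the saddle point? Here the step has a barrier of 24.0 kcal/mol in free energy (harmonic, 1 atm) above the separated molecules at ωB97M-V/def2-TZVP//B3LYP-D3(BJ)/ma-def2-SVP (with p functions on hydrogen) in a conductor-like polarizable continuum model of acetonitrile. As a shift, going from electronic energy to free energy (harmonic, 1 atm) at B3LYP-D3(BJ)/ma-def2-SVP (with p functions on hydrogen) in a conductor-like polarizable continuum model of acetonitrile raises the barrier, counted from the separated molecules, by 13.1 kcal/mol.

What does the treatment of the low vibrational modes do to that figure? This choice yields a barrier of 25.1 kcal/mol in free energy (low modes after Grimme, 1 atm) above the separated molecules at ωB97M-V/def2-TZVP//B3LYP-D3(BJ)/ma-def2-SVP (with p functions on hydrogen) in a conductor-like polarizable continuum model of acetonitrile.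

The standard state is the remaining choice. With the new standard state, the step shows a barrier of 22.2 kcal/mol in free energy (harmonic, 1 M) above the separated molecules at ωB97M-V/def2-TZVP//B3LYP-D3(BJ)/ma-def2-SVP (with p functions on hydrogen) in a conductor-like polarizable continuum model of acetonitrile. Combined with the low-mode treatment, the same choice yields a barrier of 23.2 kcal/mol in free energy (low modes after Grimme, 1 M) above the separated molecules at ωB97M-V/def2-TZVP//B3LYP-D3(BJ)/ma-def2-SVP (with p functions on hydrogen) in a conductor-like polarizable continuum model of acetonitrile.

Where does the step lead, once the cation and the bromide have formed?

The step has a reaction energy in electronic energy between the minima at the two ends of the path at B3LYP-D3(BJ)/ma-def2-SVP (with p functions on hydrogen) in a conductor-like polarizable continuum model of acetonitrile that comes to -20.3 kcal/mol.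

It also has a reaction energy in electronic energy between the minima at the two ends of the path at ωB97M-V/def2-TZVP//B3LYP-D3(BJ)/ma-def2-SVP (with p functions on hydrogen) in a conductor-like polarizable continuum model of acetonitrile that comes to -18.9 kcal/mol.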